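Look at the step on the board with me: `COC(=O)Oc1cc[c:7]([O:3]/[CH:1]=[N:5]/C)nc1>>COC(=O)Oc1cc[c:7]([N:5](C)[CH:1]=[O:3])nc1`. The forecaster thought of an aryl group shifting from oxygen to nitrogen within one molecule, with an imidate becoming a formamide. The step drawn here, read from left to right, is a Chapman rearrangement.

What can you read off the drawing? The ring is a pyridine, and C7 stands next to the ring nitrogen. A methyl carbonate group sits on another ring carbon. On the left, O3 links C7 to C1, C1 carries a double bond to N5, and N5 bears a methyl group. On the right, N5 sits on C7 and C1 carries a double bond to O3. So C7-N5 forms and C7-O3 breaks, O3-C1 rises to a double bond, and C1-N5 drops to a single bond.

How high would such a shift be? The forecaster reasoned that the ring nitrogen beside C7 would take up the negative charge built at that carbon during attack, and that this would bring the barrier below that of a plain phenyl case. It expected a small further help from the carbonate ester and a slight gain in nucleophilicity at N5 from its methyl group. The forecaster argued that the geometry of the shift would force poor orbital overlap and distortion, and that these would work against those helps. The forecaster concluded with one figure for the barrier.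

What of the transition state? The forecaster pictured the ring carbon partly tetrahedral and the bond changes roughly symmetric. It guessed a length for each of the two bonds at C7. The forecaster judged that Meisenheimer-like character would place the transition state midway, and it concluded that the saddle point would be central.

Now we leave the guesses and open the calculation. Unless something else is named, an energy here is an electronic energy at ωB97M-V/def2-TZVP on geometries from B3LYP-D3(BJ)/def2-SVP in the gas phase and a barrier is counted from the reactant at its lowest located minimum. How do the two ends of the step compare? They are separated by a -21.9 kcal/mol reaction energy in electronic energy between the reactant and the product, each at its lowest located minimum at ωB97M-V/def2-TZVP//B3LYP-D3(BJ)/def2-SVP in the gas phase. And how high is the climb between them? One set of structures, the saddle point and the minima on both sides as optimised at B3LYP-D3(BJ)/def2-SVP, gives a barrier in electronic energy above the reactant at its lowest located minimum in the gas phase of 40.0 kcal/mol at B3LYP-D3(BJ)/def2-SVP, 40.1 kcal/mol at B3LYP-D3(BJ)/6-31G(d), 42.8 kcal/mol at M06-2X/def2-TZVP, 39.6 kcal/mol at ωB97X-D/6-311+G(d,p) and 39.6 kcal/mol at ωB97M-V/def2-TZVP. The blind forecast of 32.0 kcal/mol for the barrier in electronic energy above the reactant at its lowest located minimum at ωB97M-V/def2-TZVP//B3LYP-D3(BJ)/def2-SVP in the gas phase lies 7.6 kcal/mol under the calculated value.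

Next you go to the saddle point itself. What does the new bond look like there? The product carries a C7-N5 distance of 1.41 Å at the product end of the path, and the saddle point carries a C7-N5 distance of 1.84 Å at the transition state. The forecast of 1.95 Å for C7-N5 is 0.11 Å longer than the calculated value and counts as a hit. Turn to C7-O3, the bond that breaks. The reactant has a C7-O3 distance of 1.38 Å at the reactant end of the path, and the saddle point has a C7-O3 distance of 1.72 Å at the transition state. For the oxygen side, the forecast of 1.90 Å for C7-O3 is 0.18 Å longer than the calculated value.

What kind of point is this? The vibrations give a single imaginary frequency of 572i cm-1. What moves in that mode? Of the stretching of the two forming and breaking bonds in the imaginary mode, C7-O3 makes up 58%. Along the path the bonds change in one stage.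

Next come bond orders and charges. Bond orders are Wiberg bond orders in the IAO basis and charges are IAO charges, at B3LYP-D3(BJ)/def2-SVP. At the saddle point the two bonds at C7 stand at a bond order of 0.48 for C7-N5 at the transition state and a bond order of 0.54 for C7-O3. The pair around C1 shows a bond order of 1.31 for O3-C1 and a bond order of 1.60 for C1-N5. For N5 the calculation has a charge of -0.31 e on N5 at the reactant end of the path beside a charge of -0.23 e on N5 at the transition state. O3 has a charge of -0.32 e on O3 at the reactant end of the path beside a charge of -0.39 e on O3 at the transition state, and C7 has a charge of 0.32 e on C7 at the reactant end of the path beside a charge of 0.34 e on C7 at the transition state.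

How far have the bonds come? C7-N5 has made 45% of its change in bond order, and C7-O3 has made 44% of its change in bond order. The two forming and breaking bonds have made 45% of their change in bond order on average. C7-N5 and C7-O3 are about equally far along at the transition state. The blind forecast that the transition state would be central holds: the saddle point is central.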